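What the forecaster could see was the drawn reaction and the two bonds that change; what it could not see was any number from the calculation. The drawing is this: `C([C@@H]([N:3](CCC[CH2:1][Br:2])CC)c1ccc(C#N)cc1)C(N1CCN(CC1)c1nc2c(F)c(OC)c(cc2c(N)n1)OC)=O>>C(C[C@@H]([N+:3]1([CH2:1]CCC1)CC)c1ccc(C#N)cc1)(=O)N1CCN(CC1)c1nc2c(cc(OC)c(OC)c2F)c(n1)N.[Br-:2]`.

The reaction is a cyclisation in which an amine displaces bromide from its own chain.

In the reactant, N3 bears an ethyl group, a chain of four carbons with Br2 on its terminal carbon C1, and a branched carbon that carries a ring with a cyano group. N3-C1 forms and C1-Br2 breaks. The product holds a five-membered ring with a formally positive nitrogen, and bromide stands apart from it.

The forecaster reasoned that N3 would attack C1 from the rear, and that only the attraction between the leaving bromide and the new ammonium centre would ease the separation of charge. The forecaster thought that the tether would give a favourable ring size but would bend the approach away from a straight line at some cost in overlap. The forecaster judged that the ethyl group and the branched carbon would raise the barrier, and that the cyano-substituted ring would do the same by making N3 a weaker nucleophile. Against that, the forecaster expected bromide to be a good leaving group and C1 to be easy to reach. The forecaster reasoned that the charges would have to separate a good deal before the ion pair attraction took over, so C1-Br2 should be strongly stretched at the saddle point. The forecaster expected N3-C1 to be fairly short there, since the ring closure would bring N3 close while the bromine was partly bound.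

The neural network potential OrbMol v2 yielded the geometries and energies. Barriers count from the reactant-side minimum, as gas-phase free energy (298 K and 1 atm, low modes treated after Grimme), unless said otherwise.

The calculation puts this step at a barrier of 28.2 kcal/mol, and the blind forecast of 25.0 kcal/mol for the barrier turned out 3.2 kcal/mol too low. For the balance of the step, the molecule shows a reaction energy of 4.4 kcal/mol from one end of the path to the other, with the products together as an ion pair. The path was followed from one starting conformer.

Now the two bonds themselves. GFN2-xTB gave the Wiberg bond orders. The two changing bonds carry a bond order of 0.35 for N3-C1 in the transition structure and a bond order of 0.52 for C1-Br2.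

The breaking bond comes next, and the optimised structures have C1-Br2 measuring 1.95 Å at the path's start and C1-Br2 measuring 2.53 Å in the transition state. The forecast of 2.55 Å for C1-Br2 ended up 0.02 Å too long.

For the forming bond the computed structures show N3-C1 of length 1.52 Å at the product end beside an N3-C1 separation of 2.01 Å in the transition structure. The forecast of 2.05 Å for N3-C1 came out 0.04 Å too long. The potential stands in for ωB97M-V in def2-TZVPD. The reaction energy is uphill only because nothing solvates the ions in the gas phase: in a polar solvent such a ring closure runs downhill, to the ammonium salt.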